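The forecaster reasoned that we are looking at a four-electron ring closure of a conjugated chain. It pictured the two terminal carbons twisting in the same sense as they meet. Let us put the structure on the board, `C[C:4](=[CH:6]\O)/[C:2](O)=[CH:9]\N`, and next to it the ring, `C[C:4]1=[C:2](O)[CH:9](N)[CH:6]1O`. The chain runs C6, C4, C2, C9. C6 bears a hydroxyl group, C4 a methyl group, C2 a second hydroxyl group, and C9 the amino group. On closure C6-C9 forms. C4-C6 drops to a single bond, and so does C2-C9. C2-C4 rises to a double bond. The reacting atoms make up a ring of four.

Now we follow the forecaster's argument. The forecaster thought that closing the small ring would cost energy overall. It reasoned that the hydroxyl group on C6 and the amino group on C9 would end up on tetrahedral carbons, and it reasoned that they would give up their conjugation with the chain. The forecaster concluded that this should keep the barrier high, somewhat above what it assumed for the unsubstituted chain. The forecaster inferred that a closure costing energy would have a late transition state. It expected the new bond between the termini to be correspondingly short at that point.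

What does the calculation say about the geometry? At the saddle point it gives a C6-C9 distance of 2.23 Å at the transition state, and once the ring is made we find a C6-C9 distance of 1.59 Å at the product end of the path. Before we talk about how the bonds share the change, a word on terms: by bond order is meant the Wiberg bond order in the IAO basis, by charge the IAO charge, at B3LYP-D3(BJ)/def2-SVP. For the new bond the calculation gives a C6-C9 bond order of 0.45 at the transition state, and C6-C9 has made 47% of its change in bond order. The two outer bonds of the old chain show a C2-C9 bond order of 1.26 and a C4-C6 bond order of 1.28. The inner bond shows a C2-C4 bond order of 1.45. As for the course of events, along the path the bonds change in one stage.

We also want to know whether the termini polarize on the way. For the carbon that bears the amino group the calculation gives a charge of -0.13 e on C9 at the reactant end of the path and a charge of -0.11 e on C9 at the transition state. For the carbon that bears the hydroxyl group it gives a charge of 0.04 e on C6 at the reactant end of the path and a charge of 0.06 e on C6 at the transition state.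

Now we need energies, and for those a convention: the level is ωB97M-V/def2-TZVP//B3LYP-D3(BJ)/def2-SVP in the gas phase and the energies are given in electronic energy, unless something else is named; a barrier is counted from the minimum at the reactant end of the path. For the climb the calculation gives a 36.9 kcal/mol barrier in electronic energy above the minimum at the reactant end of the path at ωB97M-V/def2-TZVP//B3LYP-D3(BJ)/def2-SVP in the gas phase. For the balance between chain and ring it gives a reaction energy of 0.4 kcal/mol in electronic energy between the minima at the two ends of the path at ωB97M-V/def2-TZVP//B3LYP-D3(BJ)/def2-SVP in the gas phase.

We go through the guesses one at a time. On the height of the climb, the blind forecast of 40.0 kcal/mol for the barrier in electronic energy above the minimum at the reactant end of the path at ωB97M-V/def2-TZVP//B3LYP-D3(BJ)/def2-SVP in the gas phase came out 3.1 kcal/mol too high. On the place of the saddle point along the path, the blind forecast that the transition state would be late does not hold: this is a central transition state. On the distance between the termini, the blind forecast of 2.12 Å for C6-C9 at the transition state came out 0.11 Å too short, which counts as a hit.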